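I start with what is drawn. The methyl member is `C/[C:6]([CH:1]=[C:3]=N)=[CH:9]\N`, and the hydrogen member is `N=[C:3]=[CH:1]/[CH:6]=[CH:9]/N`. Both have the same chain of four carbons. C3 is the middle carbon of the cumulated unit and is tied to C1. C1 is tied to C6, and C6 to C9. C9 carries the amino group.

I commit to the bond changes next. C9-C3 forms, and that closes a four-membered ring. C6-C9 drops to a single bond. C6-C1 rises to a double bond. C1-C3 drops to a single bond. The methyl product is `[H]/N=C1\C=C(C)C1N`.

Where does the one change sit? It sits on C6. C6 gets no new bond. It stands between C1 and C9, next to one end of the new bond.

What would I expect from the drawings alone? A forecaster reasoned that a group on an inner carbon should move the barrier only by a small margin. It reasoned that the methyl group would squeeze the angle between the two arms at C6, and that this would bend the chain toward ring closure. The forecaster thought that a substituted carbon of a small ring would bear its place there somewhat better. It thought that the electronic pushes toward C9 and toward C1 would largely cancel. The forecaster expected the methyl member to have the slightly lower barrier.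

Before any energy I fix the convention: energies are given in electronic energy at ωB97M-V/def2-TZVP//B3LYP-D3(BJ)/def2-SVP in the gas phase, unless something else is named, and a barrier is counted from the minimum at the reactant end of the path. On the direction: the blind forecast that the methyl member would have the lower barrier holds: the barrier in electronic energy above the minimum at the reactant end of the path at ωB97M-V/def2-TZVP//B3LYP-D3(BJ)/def2-SVP in the gas phase for the hydrogen member, 30.9 kcal/mol, is higher than that for the methyl member, 28.8 kcal/mol. For the step from one member to the other, the barrier in electronic energy above the minimum at the reactant end of the path at ωB97M-V/def2-TZVP//B3LYP-D3(BJ)/def2-SVP in the gas phase of the methyl member lies 2.1 kcal/mol below that of the hydrogen member. The blind forecast of 1.5 kcal/mol for the gap by which the methyl member would lie below the other, both barriers taken in electronic energy above the minimum at the reactant end of the path at ωB97M-V/def2-TZVP//B3LYP-D3(BJ)/def2-SVP in the gas phase, came out 0.6 kcal/mol too small, which counts as a hit.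

Now I look at each saddle point. I need one definition: by bond order is meant the Wiberg bond order in the IAO basis, at B3LYP-D3(BJ)/def2-SVP. The bond I ask about is the new one, C9-C3. The calculation finds that the share of its change in bond order that C9-C3 has made at the transition state of the hydrogen member, 43%, and that at the transition state of the methyl member, 43%, are about the same. As for the place along the path, the transition state is central in both members.

Where does each step end? In the computed energies, the reaction energy in electronic energy between the minima at the two ends of the path at ωB97M-V/def2-TZVP//B3LYP-D3(BJ)/def2-SVP in the gas phase for the methyl member, -2.7 kcal/mol, is lower than that for the hydrogen member, 1.6 kcal/mol.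

I finish with the geometry's own level. There the optimised structures yield a barrier for the methyl member of 28.1 kcal/mol in electronic energy above the minimum at the reactant end of the path at B3LYP-D3(BJ)/def2-SVP in the gas phase. Its partner shows a barrier for the hydrogen member of 31.4 kcal/mol in electronic energy above the minimum at the reactant end of the path at B3LYP-D3(BJ)/def2-SVP in the gas phase.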